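`C=N[C:3](N)([C-:5]=[NH2+:2])[C:4](=C)C`

Start with the bonds. C5-C4 forms. C3-C4 breaks. That is a shift of one carbon group from one carbon to its neighbour, nothing else leaves or arrives.

Let me place the atoms in the reactant, `C=N[C:3](N)([C-:5]=[NH2+:2])[C:4](=C)C`. C3 carries four substituents: an imine nitrogen, an amino group, C5, and C4. C4 is the inner carbon of an isopropenyl group. C5 is drawn with a negative formal charge and a double bond to N2, and N2 is drawn with the positive charge. I note that C5 has only two neighbours, C3 and N2.

Now the product, `C=N/[C:3](N)=[C:5](/[C:4](=C)C)[NH2:2]`. C4 sits on C5. The formal charges are gone. C5-N2 drops to a single bond, and N2 is a plain amino group. C5-C3 rises to a double bond. I count four bonds that change in the same step.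

What does the saddle point look like? C4 is leaving C3 and arriving at C5, and C3 and C5 are already joined. At the saddle point the reacting atoms C3, C4 and C5 form a ring of three atoms.

Now I need energies, and I fix the convention once: what follows is electronic energy at B3LYP-D3(BJ)/def2-SVP in the gas phase wherever nothing else is named, with each barrier counted from the minimum at the reactant end of the path. The saddle point and the minima on both sides were optimised at B3LYP-D3(BJ)/def2-SVP, and every other level is a single point on those structures.

How high is the climb at the geometry's own level? The calculation gives a barrier in electronic energy above the minimum at the reactant end of the path at B3LYP-D3(BJ)/def2-SVP in the gas phase that comes to 27.7 kcal/mol. And where does the path end? The calculation gives a reaction energy of -42.2 kcal/mol in electronic energy between the minima at the two ends of the path at B3LYP-D3(BJ)/def2-SVP in the gas phase.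

How much does the barrier move when the level changes? I take the nearest name and switch off the dispersion term. The calculation then gives a barrier in electronic energy above the minimum at the reactant end of the path at B3LYP/def2-SVP//B3LYP-D3(BJ)/def2-SVP in the gas phase that comes to 27.3 kcal/mol. On the size of that move, at B3LYP-D3(BJ)/def2-SVP, in electronic energy, the D3(BJ) dispersion term moves the barrier, counted from the minimum at the reactant end of the path, by 0.5 kcal/mol, which counts as about the same. For the ends of the path the calculation gives a reaction energy of -43.5 kcal/mol in electronic energy between the minima at the two ends of the path at B3LYP/def2-SVP//B3LYP-D3(BJ)/def2-SVP in the gas phase.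

Next name. The calculation gives a barrier in electronic energy above the minimum at the reactant end of the path at M06-2X/def2-TZVP//B3LYP-D3(BJ)/def2-SVP in the gas phase that comes to 29.1 kcal/mol. Against the geometry's own level, going from B3LYP-D3(BJ)/def2-SVP to M06-2X/def2-TZVP//B3LYP-D3(BJ)/def2-SVP, in electronic energy in the gas phase, raises the barrier, counted from the minimum at the reactant end of the path, by 1.4 kcal/mol. The calculation also gives a reaction energy of -37.5 kcal/mol in electronic energy between the minima at the two ends of the path at M06-2X/def2-TZVP//B3LYP-D3(BJ)/def2-SVP in the gas phase.

One name remains. Here the calculation gives a reaction energy of -33.5 kcal/mol in electronic energy between the minima at the two ends of the path at ωB97M-V/def2-TZVP//B3LYP-D3(BJ)/def2-SVP in the gas phase. For the climb it gives a barrier in electronic energy above the minimum at the reactant end of the path at ωB97M-V/def2-TZVP//B3LYP-D3(BJ)/def2-SVP in the gas phase that comes to 31.3 kcal/mol. Against the geometry's own level, going from B3LYP-D3(BJ)/def2-SVP to ωB97M-V/def2-TZVP//B3LYP-D3(BJ)/def2-SVP, in electronic energy in the gas phase, raises the barrier, counted from the minimum at the reactant end of the path, by 3.6 kcal/mol.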